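`O=c1o[cH:1][c:9](C(F)(F)F)[cH:7][cH:6]1.CC(C)(C)[C:5]#[CH:2]>>CC(C)(C)[C:5]1=[CH:2][C@H:1]2OC(=O)[C@@H:6]1[CH:7]=[C:9]2C(F)(F)F`

`O=c1o[cH:1][c:9](C(F)(F)F)[cH:7][cH:6]1.c1ccc([C:5]#[CH:2])nc1>>O=C1O[C@H:1]2[C:9](C(F)(F)F)=[CH:7][C@@H:6]1[C:5](c1ccccn1)=[CH:2]2`

One class holds both reactions shown: taken from left to right as drawn, either one is a Diels-Alder reaction of a 2-pyrone with an alkyne.

The single change between the two structures is the group on the alkyne: a tert-butyl group in the tert-butyl member, a 2-pyridyl group in the 2-pyridyl member. The left-hand side of each reaction holds two separate molecules: the pyrone, with its trifluoromethyl group on C9, and a terminal alkyne, in which C2 bears a hydrogen and is triply bonded to C5. The right-hand side of each holds one bridged molecule. Two bonds form, C6-C5 and C1-C2, and no bond between two atoms is gone. C1 and C6 now stand at the two ends of three bridges: the ring oxygen with the carbonyl carbon, C2 with C5, and C9 with C7. Within the former pyrone ring, C6-C7 drops to a single bond, C9-C1 drops to a single bond, and C7-C9 rises to a double bond. The triple bond C5-C2 becomes a double bond. The changed group stands directly on C5, an atom whose bonds change, on both sides of the reaction. On the left-hand side C5 is the inner carbon of the alkyne; on the right-hand side it is the alkene carbon bonded to C6, and its neighbour C2 is bonded to C1.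

The four numbers rest on the structures optimised at B3LYP-D3(BJ)/def2-SVP; two reaction energies within 1.0 kcal/mol of each other are too close to call; otherwise the more negative one is named as the lower; either member's reaction energy is a difference between the separate, relaxed molecules of the two sides: right-hand side less left-hand side; neither the kind of energy nor the medium changes: each number is an electronic reaction energy in the gas phase.

The tert-butyl member has a reaction energy of -39.8 kcal/mol at B3LYP-D3(BJ)/def2-SVP, the 2-pyridyl member one of -43.1 kcal/mol, so that the 2-pyridyl member lies 3.3 kcal/mol lower.

The reaction energies at B3LYP-D3(BJ)/def2-TZVP are -32.6 kcal/mol (the tert-butyl member) and -35.7 kcal/mol (the 2-pyridyl member), so that the 2-pyridyl member lies 3.1 kcal/mol lower.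

Run the 2-pyridyl member's reaction forwards and the tert-butyl member's backwards, on paper: the energy of that exchange is the 2-pyridyl member's reaction energy less the tert-butyl member's.

As the level changes, the tert-butyl member's reaction energy shifts by +7.2 kcal/mol, the 2-pyridyl member's by +7.4 kcal/mol; that takes the difference from -3.3 kcal/mol to -3.1 kcal/mol: a change of 0.2 kcal/mol.

For this class the count runs over 533 pairs, which draw on 315 reactions: by size, reaction energies shift by 7.0 kcal/mol in the median and differences change by 0.5 kcal/mol; eight in ten differences change by no more than 1.0 kcal/mol; of 414 pairs with a lower member at B3LYP-D3(BJ)/def2-SVP, that member is still the lower at B3LYP-D3(BJ)/def2-TZVP in 377, the other one in none, and the call is too close in 37; this pair is part of that count.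

In the case of one more pair from this class, the difference at B3LYP-D3(BJ)/def2-TZVP can be put equal to the one at B3LYP-D3(BJ)/def2-SVP, a rule that is off by 1.0 kcal/mol or less eight times out of ten; the lower member stays the lower in 377 of 414 pairs that can be ranked; one reaction energy alone shifts by 7.0 kcal/mol in the median, at least double the 0.5 kcal/mol of a difference; what is measured is the change of level, not the error of either level.

For this pair the rule is off by 0.2 kcal/mol, a miss within the 1.0 kcal/mol that covers eight pairs in ten; the ranking is the same both times: the 2-pyridyl member lies lower at B3LYP-D3(BJ)/def2-SVP and at B3LYP-D3(BJ)/def2-TZVP.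

How often such an estimate holds was counted on some computed cases of the class; for further cases it may hold less often.

With the geometries unchanged, a better level, ωB97M-V/def2-TZVP, gives reaction energies of -41.5 kcal/mol for the tert-butyl member and -44.1 kcal/mol for the 2-pyridyl member.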